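`CC[C:8]1=[C:7](Cl)[CH2:5][O:1][C:9](=O)[CH2:2]1>>CC[C:8]([C:7](Cl)=[CH2:5])=[CH2:2].O=[C:9]=[O:1]`

`O=[C:9]1[CH2:2][C:8](c2cccc(Cl)c2)=[C:7](Cl)[CH2:5][O:1]1>>O=[C:9]=[O:1].Clc1cccc([C:8](=[CH2:2])[C:7](Cl)=[CH2:5])c1`

Each of the two reactions drawn here, read from left to right, is a retro-hetero-Diels-Alder loss of carbon dioxide from a 3,6-dihydro-2-pyranone to a diene.

Same in both: a six-membered ring with one ring oxygen, a carbonyl, one carbon-carbon double bond and two methylene groups. Going round it, O1 is bonded to the carbonyl carbon C9, C9 to the methylene C2, C2 to C8, C8 by the double bond to C7, C7 to the methylene C5, and C5 back to O1. C7 carries a chlorine in the ethyl member and in the 3-chlorophenyl member alike.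

Bond changes, for both members: C2-C9 and C5-O1 break, and no new bond forms between atoms that were apart. C2-C8 rises to a double bond, C7-C5 rises to a double bond, O1-C9 rises to a double bond, and C8-C7 drops to a single bond. The carbonyl oxygen stays on C9, so C9 leaves with O1 as carbon dioxide. The other product is the diene, with C2 and C5 as its methylene ends and the chlorine still on C7.

The one change is the group on C8. The ethyl member has an ethyl group there; the 3-chlorophenyl member has a 3-chlorophenyl group, joined through a ring carbon and carrying its own chlorine. C8 is in neither breaking bond. It is bonded directly to C2, which loses its bond to C9, and lies two bonds from C5, which loses its bond to O1.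

Which barrier is the lower is said only for gaps over 1.0 kcal/mol; both kinds of energy are asked on one set of geometries, optimised at B3LYP-D3(BJ)/def2-SVP, with the harmonic frequencies from there; a barrier means, for both members, the height above the reactant at its lowest located minimum; all barriers here come from one level, B3LYP-D3(BJ)/def2-SVP, in the gas phase; 298.15 K and 1 atm, ideal gas, are the conditions of the free energies.

In electronic energy, the ethyl member has a barrier of 39.9 kcal/mol and the 3-chlorophenyl member one of 39.4 kcal/mol: the two lie 0.5 kcal/mol apart, too close to call.

The ethyl member comes to a barrier of 38.6 kcal/mol in free energy, the 3-chlorophenyl member to one of 37.4 kcal/mol; the gap is 1.2 kcal/mol, and the lower barrier is the 3-chlorophenyl member's.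

With the change of the kind of energy the ethyl member's barrier moves by -1.3 kcal/mol and the 3-chlorophenyl member's by -2.0 kcal/mol; the gap between the two, counted as the 3-chlorophenyl member's barrier less the ethyl member's, changes from -0.5 kcal/mol to -1.2 kcal/mol, by 0.7 kcal/mol.

Over 387 counted pairs, made of 306 reactions of this class, the median size of a barrier's move is 2.1 kcal/mol, that of a gap's move 0.5 kcal/mol; 1.1 kcal/mol or less holds for eight of ten gaps; where the gap is called in electronic energy, in 267 pairs, the order holds in free energy in 242, turns in 1 and is too close to call in 24; the count holds this pair too.

Where a further pair of the class comes in, the estimate of the gap in free energy is the gap in electronic energy, to within 1.1 kcal/mol in eight cases of ten; against a gap's 0.5 kcal/mol, a barrier's own median move is 2.1 kcal/mol: twice as much or more; these numbers leave aside how near the harmonic treatment comes to the truth.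

This pair's own move of the gap, 0.7 kcal/mol, lies within the 1.1 kcal/mol of eight in ten; and an order that cannot be called in electronic energy is called in free energy: the lower barrier is the 3-chlorophenyl member's.

How often such an estimate holds was counted on some computed cases of the class; for further cases it may hold less often.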